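Let us put the step on the board: `C(N(c1c(cc(c(OC)[c:6]1)/N=C(\S)Nc1cc(c(cc1OC)OC)Cl)OC)C(=O)c1ccco1)[CH:2]=[CH2:1]>>C(c1ccco1)(N1c2c(OC)cc(/N=C(/Nc3cc(Cl)c(cc3OC)OC)S)c(OC)[c:6]2[C@@H:2](C1)[CH2:1])=O`. One bond has to form, C2-C6, and the drawing shows no bond breaking. C1-C2 becomes single. The drawing shows a five-membered ring closure by an aryl radical onto an allyl group.

Now we look at what surrounds the reacting atoms. C6 is the ring carbon that carries the radical. On one side of it we see the ring carbon bearing the amide nitrogen, and on the other a ring carbon bearing a methoxy group. That nitrogen holds the allyl group and also a furoyl group. In the allyl group, C2 carries one hydrogen, the methylene carbon tied to the nitrogen, and C1. In the product we draw C1 as a methylene radical carbon, outside the new ring.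

So we have two geometric questions for the board. How close do C2 and C6 stand at the transition state, and what has happened to the alkene bond there? For the forming bond we have a C2-C6 distance of 2.33 Å in the transition structure, beside C2-C6 measuring 1.53 Å at the product end. The alkene bond shows a C1-C2 length of 1.32 Å in the path's first minimum, C1-C2 at 1.34 Å at the saddle point and C1-C2 at 1.48 Å in the path's last minimum.

That leaves the energies: what is the barrier, and where does the step finish? Barriers start from the reactant-side minimum, as gas-phase free energy (298 K and 1 atm, low modes after Grimme). Both geometries and energies were produced by a neural network potential named OrbMol v2. For this ring closure we find a 4.2 kcal/mol barrier. The step as a whole comes with a reaction energy of -31.0 kcal/mol, from one end of the path to the other. One initial conformer lies behind the barrier. The potential aims to copy ωB97M-V in def2-TZVPD.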